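`CC(C)/[CH:1]=[S+:8]/[O-:5].C/[CH:6]=[CH:3]\C(F)(F)F>>CC(C)[C@H:1]1[S:8][O:5][C@@H:6](C)[C@H:3]1C(F)(F)F`

`CC(C)/[CH:1]=[S+:8]/[O-:5].C/[CH:6]=[CH:3]\OC(F)(F)F>>CC(C)[C@@H:1]1[S:8][O:5][C@H:6](C)[C@@H:3]1OC(F)(F)F`

One class holds both reactions shown: taken from left to right as drawn, either one is a 1,3-dipolar cycloaddition of a sulfine (a thiocarbonyl oxide) to an alkene.

Same in both: the sulfine `CC(C)/[CH:1]=[S+:8]/[O-:5]` on the left, with C1 carrying an isopropyl group and doubly bonded to S8, and S8 joined to O5. Same too, the alkene core: C3 and C6 joined by a double bond, with a methyl group on C6. The left-hand side of the trifluoromethyl member pairs the sulfine with `C/[CH:6]=[CH:3]\C(F)(F)F`; that of the trifluoromethoxy member pairs it with `C/[CH:6]=[CH:3]\OC(F)(F)F`. Each right-hand side is one molecule, `CC(C)[C@H:1]1[S:8][O:5][C@@H:6](C)[C@H:3]1C(F)(F)F` for the trifluoromethyl member and `CC(C)[C@@H:1]1[S:8][O:5][C@H:6](C)[C@@H:3]1OC(F)(F)F` for the trifluoromethoxy member: a five-membered ring running C1, S8, O5, C6, C3 and back to C1.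

New on the right in both: two bonds, C1-C3 and O5-C6. C1-S8 drops to a single bond, and C3-C6 drops to a single bond. The formal charges on S8 and O5 are gone.

The one change of group sits on C3. The trifluoromethyl member has a trifluoromethyl group there, bonded through its carbon; the trifluoromethoxy member has a trifluoromethoxy group, bonded through its oxygen. On the left, the group stands directly on an alkene carbon whose bonds change; on the right it stands on that same atom C3, now a ring carbon with C1 and C6 as neighbours.

The reaction energies compared are electronic ones, for the gas phase; the same structures, those optimised at B3LYP-D3(BJ)/def2-SVP, are used at both levels; both reaction energies are defined alike: the difference between the separate, relaxed molecules of the two sides, with the left-hand side subtracted; lower means more negative or less positive, and a lower member is named only where the two differ by more than 1.0 kcal/mol.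

At B3LYP/def2-SVP the trifluoromethyl member shows a reaction energy of -34.4 kcal/mol, the trifluoromethoxy member one of -32.6 kcal/mol; the two differ by 1.8 kcal/mol, with the trifluoromethyl member the lower.

At B3LYP-D3(BJ)/def2-SVP, -44.9 kcal/mol is computed as the reaction energy of the trifluoromethyl member, -42.6 kcal/mol as that of the trifluoromethoxy member, so that the trifluoromethyl member lies 2.3 kcal/mol lower.

Run the trifluoromethoxy member's reaction forwards and the trifluoromethyl member's backwards, on paper: the energy of that exchange is the trifluoromethoxy member's reaction energy less the trifluoromethyl member's.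

As the level changes, the trifluoromethyl member's reaction energy shifts by -10.5 kcal/mol, the trifluoromethoxy member's by -10.0 kcal/mol; the difference between the two changes by 0.5 kcal/mol, from +1.8 kcal/mol to +2.3 kcal/mol.

Within the class (480 counted pairs from 376 reactions), 0.5 kcal/mol is the median size of a difference's change, 9.4 kcal/mol that of a reaction energy's shift; in eight pairs out of ten the change is 1.2 kcal/mol or less; 372 pairs can be ranked at B3LYP/def2-SVP, and at B3LYP-D3(BJ)/def2-SVP the ranking is unchanged in 347, reversed in none and lost, as too close, in 25; that count includes this pair.

Looking ahead to the next pair of this class, no correction is applied: the difference at B3LYP/def2-SVP is taken over at B3LYP-D3(BJ)/def2-SVP, and eight times out of ten that misses by 1.2 kcal/mol or less; the ranking is kept in 347 of 372 ranked pairs; single reaction energies are shifted at least twice as much, 9.4 kcal/mol against 0.5 kcal/mol in the median; the 1.2 kcal/mol reflects how the differences scatter, not how accurate either level is.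

This pair: a change of 0.5 kcal/mol in the difference, within the 1.2 kcal/mol that covers eight pairs in ten; at B3LYP/def2-SVP as at B3LYP-D3(BJ)/def2-SVP, the lower reaction energy belongs to the trifluoromethyl member.

How often such an estimate holds was counted on some computed cases of the class; for further cases it may hold less often.

Oxidised sulfur needs a larger basis than def2-SVP. The reaction energies are better taken from ωB97M-V/def2-TZVP, which on the same geometries gives -35.1 kcal/mol for the trifluoromethyl member and -33.5 kcal/mol for the trifluoromethoxy member.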